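I start with the groups. The step as drawn is `CC[C@H:5]1[C:8](=O)[CH:4]=[C:2]1C>>CC/[CH:5]=[C:2](/C)[CH:4]=[C:8]=O`. C5 carries an ethyl group and one hydrogen. C2, next to it in the ring, carries a methyl group. C4 carries one hydrogen. C8 carries the carbonyl oxygen. The ring has four atoms: C2, C4, C8 and C5. One molecule goes in and one comes out.

Now I name the step. As drawn, from left to right, this step is an electrocyclic ring opening of a cyclobutenone to a vinylketene.

I read off the bonds. C8-C5 breaks. C2-C5 rises to a double bond. C8-C4 rises to a double bond. C4-C2 drops to a single bond. On the right, C8 ends up doubly bonded to both C4 and the oxygen. That settles the connectivity.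

Next I set out what was expected from the structures alone. The forecaster mistakenly reasoned that the ethyl group at C5 should rotate outward, away from C4 and the ketene end, whereas the drawn product has it turned inward, cis to C4. It reasoned that this supposed outward rotation should ease the barrier. The forecaster thought the alkyl substitution on C2 should help too. For the energy of the whole step, the forecaster reasoned that losing the four-membered ring should help the opening. It argued that a ketene should be a less stable arrangement of a carbonyl than a ketone. The forecaster concluded that the opening should be close to thermoneutral and modestly uphill.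

I need a convention before any energy. Unless something else is named, an energy here is an electronic energy at ωB97M-V/def2-TZVP on geometries from B3LYP-D3(BJ)/def2-SVP in the gas phase, and a barrier is counted from the reactant at its lowest located minimum.

Now the saddle point. The calculation gives a barrier of 32.3 kcal/mol in electronic energy above the reactant at its lowest located minimum at ωB97M-V/def2-TZVP//B3LYP-D3(BJ)/def2-SVP in the gas phase.

On the height of this climb, the blind forecast of 29.0 kcal/mol for the barrier in electronic energy above the reactant at its lowest located minimum at ωB97M-V/def2-TZVP//B3LYP-D3(BJ)/def2-SVP in the gas phase lies 3.3 kcal/mol under the calculated value.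

Next I ask where the count begins. The path offers a barrier of 31.8 kcal/mol in electronic energy above the minimum at the reactant end of the path at ωB97M-V/def2-TZVP//B3LYP-D3(BJ)/def2-SVP in the gas phase.

I move on to the method and leave the structures alone. Keeping the structures of the saddle point and of the minima on both sides as B3LYP-D3(BJ)/def2-SVP gave them, the barrier in electronic energy above the reactant at its lowest located minimum in the gas phase is 29.9 kcal/mol at B3LYP-D3(BJ)/def2-SVP, 28.0 kcal/mol at B3LYP-D3(BJ)/def2-TZVP, 31.9 kcal/mol at M06-2X/6-311+G(d,p), 35.1 kcal/mol at ωB97X-D/def2-SVP and 32.3 kcal/mol at ωB97M-V/def2-TZVP.

I hold each of these against the level that made the geometries. I begin with the same functional in a new basis set. Set against B3LYP-D3(BJ)/def2-SVP, B3LYP-D3(BJ)/def2-TZVP//B3LYP-D3(BJ)/def2-SVP lowers the barrier, counted from the reactant at its lowest located minimum, by 1.9 kcal/mol, both in electronic energy in the gas phase.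

Then I take the next functional. Set against B3LYP-D3(BJ)/def2-SVP, M06-2X/6-311+G(d,p)//B3LYP-D3(BJ)/def2-SVP raises the barrier, counted from the reactant at its lowest located minimum, by 2.0 kcal/mol, both in electronic energy in the gas phase.

One comparison remains. Set against B3LYP-D3(BJ)/def2-SVP, ωB97X-D/def2-SVP//B3LYP-D3(BJ)/def2-SVP raises the barrier, counted from the reactant at its lowest located minimum, by 5.2 kcal/mol, both in electronic energy in the gas phase.

Last, I ask where the step leads.

The path ends with a reaction energy of 1.4 kcal/mol in electronic energy between the minima at the two ends of the path at ωB97M-V/def2-TZVP//B3LYP-D3(BJ)/def2-SVP in the gas phase.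

The geometry's own level has a reaction energy of -0.2 kcal/mol in electronic energy between the minima at the two ends of the path at B3LYP-D3(BJ)/def2-SVP in the gas phase.

I also find a reaction energy of 0.8 kcal/mol in electronic energy between the separate, relaxed molecules of the two sides at ωB97M-V/def2-TZVP//B3LYP-D3(BJ)/def2-SVP in the gas phase.

The blind forecast of 4.0 kcal/mol for the reaction energy in electronic energy between the separate, relaxed molecules of the two sides at ωB97M-V/def2-TZVP//B3LYP-D3(BJ)/def2-SVP in the gas phase lies 3.2 kcal/mol over the calculated value.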